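Read off `C[C@@H:2]1[O:8][C@@H:5]1C>>C[C-:2]=[O+:8][CH2:5]C`, the bond to make is C5-H2 and the bonds to break are C2-H2 and C2-C5, with a change of order at C2-O8. Steps of two public data sets, computed anew, with the same pattern of forming, breaking and order-changing bonds between the same elements make up its class.

The starting molecule, `C[C@@H:2]1[O:8][C@@H:5]1C`, is an epoxide with a methyl group on each ring carbon. Its three-membered ring is made up of C2, O8 and C5. C2 bears a methyl group and the hydrogen H2. C5 bears a methyl group and a hydrogen of its own. Both ring carbons are stereocentres as drawn, and the molecule carries no formal charge. O8 is bonded to the two ring carbons and to nothing else.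

H2 is the atom that travels: it leaves C2 and ends up on C5, the carbon next door in the ring. C2-C5 breaks in the same step, so the ring opens between the two carbons, and O8 stays bonded to both of them. C2-O8 rises to a double bond. At the saddle point three of the four named atoms form a ring, and a bond that changes lies outside it.

The product, `C[C-:2]=[O+:8][CH2:5]C`, is an open chain. C5 now bears two hydrogens along with its methyl group, which makes an ethyl group on O8. C2 has lost its hydrogen and bears its methyl group and the double bond to O8. O8 carries a formal positive charge and C2 a formal negative one.

Counted from the minimum at the reactant end of the path: electronic energies, gas phase, geometries from B3LYP-D3(BJ)/def2-SVP throughout. 79.5 kcal/mol at M06-2X/def2-TZVP, 78.0 kcal/mol at ωB97M-V/def2-TZVP: this step's barrier moves by -1.5 kcal/mol between the two. Its class, 223 steps computed alike, has a median of -0.8 kcal/mol for that change, with eight of ten from -2.2 kcal/mol to -0.2 kcal/mol: this step lies inside that span. In eight of ten or more of these steps the class's median, added to the barrier at M06-2X/def2-TZVP, gave the barrier at ωB97M-V/def2-TZVP to within 1.4 kcal/mol: on a next step of the class computed alike allow for that much. For this step too the sum came within the allowance: 78.7 kcal/mol, 0.7 kcal/mol from its barrier at ωB97M-V/def2-TZVP; taken as it is, the barrier at M06-2X/def2-TZVP misses that at ωB97M-V/def2-TZVP by 1.5 kcal/mol; this step is itself among the 223 steps counted.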